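The groups at the reacting centre of `C1C[O:1][CH2:3][O:9]C1>>C1C[O+:1]=[C-:3][O:9]C1.[H][H]` can be read off the drawing: C3 is a methylene carbon that bears the hydrogen atoms H3a and H3b and is bonded to two ring oxygen atoms, O1 and O9. The steps of its class are taken from two public data sets and computed anew: those in which the same pattern of bonds between the same elements forms, breaks and changes in order. The reactant `C1C[O:1][CH2:3][O:9]C1` is a saturated six-membered ring of four carbon atoms and two oxygen atoms. Each of the oxygen atoms O1 and O9 is bonded to C3 on one side and to a further methylene group on the other. These two methylene groups are linked through a third, and this chain of three methylene groups runs from O1 to O9 and closes the ring. The chain carries no substituent, and the reactant has no formal charge on any atom.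

One molecule goes in and two come out. Both hydrogen atoms are lost from the same carbon: C3-H3a breaks and C3-H3b breaks, and H3a-H3b forms in the same step. The new bond makes up the second product, molecular hydrogen `[H][H]`. At the saddle point, C3, H3a and H3b form a ring of three reacting atoms, and O1-C3 lies outside that ring. The other product, `[C-:3]1=[O+:1]CCC[O:9]1`, has the six-membered ring of the reactant. New in it is that O1-C3 rises to a double bond. C3 now bears no hydrogen and carries a formal negative charge, and O1 carries a formal positive charge. C3-O9 is drawn as a single bond on both sides of the arrow.

Gas phase, electronic energies, barriers from the minimum at the reactant end of the path; the geometries come from B3LYP-D3(BJ)/def2-SVP. At M06-2X/def2-TZVP this step's barrier is 90.6 kcal/mol, at ωB97M-V/def2-TZVP 87.9 kcal/mol: a move by -2.7 kcal/mol. Of its class 75 steps are computed alike: for them that move has a median of -2.8 kcal/mol, and eight of ten lie between -3.0 kcal/mol and -2.5 kcal/mol: this step lies inside that span. In eight of ten or more of these steps the class's median, added to the barrier at M06-2X/def2-TZVP, gave the barrier at ωB97M-V/def2-TZVP to within 0.3 kcal/mol: on a next step of the class computed alike allow for that much. For this step too the sum came within the allowance: 87.8 kcal/mol, 0.1 kcal/mol from its barrier at ωB97M-V/def2-TZVP; with nothing added the two barriers lie 2.7 kcal/mol apart; this step is itself among the 75 steps counted.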